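`C[n:8]1[n:2][n:9][c:3](-c2ccc(-c3cccc(F)c3)o2)[n:4]1`

I start with the drawing. The ring has five atoms: N8, N2, N9, C3 and N4. A methyl group sits on N8. C3 carries a furan ring, and that furan carries a fluorophenyl ring. N4 bears no group at all.

Here is the step: `C[n:8]1[n:2][n:9][c:3](-c2ccc(-c3cccc(F)c3)o2)[n:4]1>>C[N-:8][N+:4]#[C:3]c1ccc(-c2cccc(F)c2)o1.[N:2]#[N:9]`.

As drawn, from left to right, this step is a loss of dinitrogen from a 2,5-disubstituted tetrazole to a nitrile imine.

So C3-N9 breaks and N8-N2 breaks. N2 and N9 leave as dinitrogen. N8, N4 and C3 stay joined. In the drawn product N8 bears a formal negative charge and N4 a formal positive charge. I commit to that bond picture and move on to the cost.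

The forecaster reasoned that the step would pay for losing a stable ring before the triple bond of dinitrogen was in place. The forecaster pictured a cyclic transition state with both breaking bonds stretched. It expected the new triple bond to be only partly developed there. It expected the furan and fluorophenyl rings to ease the transition state. The forecaster judged that opening the ring to a reactive dipole would cost more than dinitrogen could repay. It expected the step to be uphill in electronic energy, with the furan ring softening that cost.

Now I need numbers, so I fix the terms: unless something else is named, an energy here is an electronic energy at ωB97M-V/def2-TZVP on geometries from B3LYP-D3(BJ)/def2-SVP in the gas phase, and a barrier is counted from the reactant at its lowest located minimum.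

The calculation finds a 51.6 kcal/mol barrier in electronic energy above the reactant at its lowest located minimum at ωB97M-V/def2-TZVP//B3LYP-D3(BJ)/def2-SVP in the gas phase.

The blind forecast of 39.0 kcal/mol for the barrier in electronic energy above the reactant at its lowest located minimum at ωB97M-V/def2-TZVP//B3LYP-D3(BJ)/def2-SVP in the gas phase was 12.6 kcal/mol too low.

That is my starting figure. Vibrations enter next, at their zero point. That step leaves a 47.8 kcal/mol barrier in electronic energy with zero-point energy above the reactant at its lowest located minimum at ωB97M-V/def2-TZVP//B3LYP-D3(BJ)/def2-SVP in the gas phase.

Now the heat term. The enthalpy of activation is the difference in enthalpy between the saddle point and the reactant. I write down a 48.5 kcal/mol barrier in enthalpy above the reactant at its lowest located minimum at ωB97M-V/def2-TZVP//B3LYP-D3(BJ)/def2-SVP in the gas phase.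

The harmonic treatment yields a 46.7 kcal/mol barrier in free energy (harmonic, 1 atm) above the reactant at its lowest located minimum at ωB97M-V/def2-TZVP//B3LYP-D3(BJ)/def2-SVP in the gas phase. A change of standard state brings a 46.7 kcal/mol barrier in free energy (harmonic, 1 M) above the reactant at its lowest located minimum at ωB97M-V/def2-TZVP//B3LYP-D3(BJ)/def2-SVP in the gas phase. The treatment of low modes then brings a 47.0 kcal/mol barrier in free energy (low modes after Grimme, 1 atm) above the reactant at its lowest located minimum at ωB97M-V/def2-TZVP//B3LYP-D3(BJ)/def2-SVP in the gas phase. With the other standard state I note a 47.0 kcal/mol barrier in free energy (low modes after Grimme, 1 M) above the reactant at its lowest located minimum at ωB97M-V/def2-TZVP//B3LYP-D3(BJ)/def2-SVP in the gas phase.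

Where does the count start? The minimum at the reactant end of the path is a zero of its own. From there I read a 51.6 kcal/mol barrier in electronic energy above the minimum at the reactant end of the path at ωB97M-V/def2-TZVP//B3LYP-D3(BJ)/def2-SVP in the gas phase.

Where does the step lead? I take a reaction energy in electronic energy between the minima at the two ends of the path at B3LYP-D3(BJ)/def2-SVP in the gas phase that comes to 21.7 kcal/mol. I keep a reaction energy in electronic energy between the minima at the two ends of the path at ωB97M-V/def2-TZVP//B3LYP-D3(BJ)/def2-SVP in the gas phase that comes to 23.9 kcal/mol. I then find a reaction energy in electronic energy between the separate, relaxed molecules of the two sides at ωB97M-V/def2-TZVP//B3LYP-D3(BJ)/def2-SVP in the gas phase that comes to 25.3 kcal/mol.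

The blind forecast of 17.0 kcal/mol for the reaction energy in electronic energy between the separate, relaxed molecules of the two sides at ωB97M-V/def2-TZVP//B3LYP-D3(BJ)/def2-SVP in the gas phase was 8.3 kcal/mol too low.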